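`C(c1ccccc1)(c1ccccc1)c1n(O)ncc1[CH:7]N.O(C)C(=O)[CH:1]=[CH2:9]`

The two bonds at stake, C7-C9 and C9-C1, carry their labels in the reaction `C(c1ccccc1)(c1ccccc1)c1n(O)ncc1[CH:7]N.O(C)C(=O)[CH:1]=[CH2:9]>>N[C@@H:7](c1cnn(O)c1C(c1ccccc1)c1ccccc1)[CH2:9][CH:1]C(OC)=O`. C7-C9 forms between the radical carbon of the substrate and the methylene end of the methyl acrylate. C9-C1 becomes single. No bond is drawn as breaking. The step is an addition of a carbon radical to an alkene with an acceptor group.

C7 carries an amino group, one hydrogen and a carbon of a ring. That ring has five members, two of them adjacent nitrogen atoms, and one of these nitrogens bears a hydroxy group. A diphenylmethyl group stands on the ring carbon between this nitrogen and the carbon that bears C7. On the other partner, C1 carries the ester group and one hydrogen, and C9 carries two hydrogens. In the product as drawn, C7 is a stereocentre and C1, next to the ester group, is the radical carbon.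

How close are C7 and C9 in the transition structure, and how much has C9-C1 stretched there? The alkene on the reactant side has C9-C1 measuring 1.32 Å in the path's first minimum. The transition state shows a C7-C9 separation of 2.12 Å at the transition state, beside C9-C1 of length 1.37 Å in the transition state. The optimised product has C7-C9 measuring 1.56 Å at the product end of the path, beside a C9-C1 distance of 1.48 Å in the path's last minimum.

What does this transition state cost, and where does the step finish? For the energies, the scale is gas-phase free energy (1 atm, 298 K, low modes after Grimme), from the two partners' complex. A neural network potential named OrbMol v2 yielded both energies and geometries. This step has a barrier of 13.6 kcal/mol. Its balance is a -3.3 kcal/mol reaction energy between the two end minima. Just one starting arrangement and conformer of the partners was followed. The potential was built to copy ωB97M-V/def2-TZVPD. The drawing leaves out a hydrogen bond from a hydroxyl hydrogen of the substrate to a carbonyl oxygen of the methyl acrylate, present at the start.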